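In `[N-:1]=[N+:2]=[O:4].COC(=O)C1=CC(=O)[CH:7]=[CH:5]C1=O>>COC(=O)C1=CC(=O)[C@@H:7]2[N:1]=[N:2][O:4][C@@H:5]2C1=O`, the bonds to be made are O4-C5 and N1-C7, and the bonds that lose order are O4-N2, C5-C7 and N1-N2.

The step drawn here, read from left to right, is a 1,3-dipolar cycloaddition of nitrous oxide to an alkene.

The three-atom partner, `[N-:1]=[N+:2]=[O:4]`, is nitrous oxide, an open chain with N2 in the middle and with N1 and O4 at its ends. As drawn, N1 carries the formal negative charge, N2 carries the formal positive charge, and O4 carries none. A double bond joins N1 to N2, and another joins N2 to O4.

The alkene partner, `COC(=O)C1=CC(=O)[CH:7]=[CH:5]C1=O`, is a benzoquinone bearing a methyl ester group. Its six-membered ring holds two ketone carbonyl groups opposite each other and two carbon-carbon double bonds. The double bond that reacts is C5-C7, and each of these two carbons carries one hydrogen and no other substituent. C5 is bonded to a ring carbonyl carbon, and the neighbour of that carbonyl carbon on its far side is the ring carbon bearing the ester group. C7 is bonded to the other ring carbonyl carbon, whose neighbour on its far side is the hydrogen-bearing end of the second ring double bond. The two reacting carbons therefore differ as drawn, although the ester group sits on neither of them nor on a carbon bonded to them. That second double bond, with the ester group on it, stands unchanged in `COC(=O)C1=CC(=O)[C@@H]2N=NO[C@@H]2C1=O`.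

In the product, O4 is bonded to N2 and C5, and N1 is bonded to N2 and C7. O4-N2 drops to a single bond, and C5-C7 drops to a single bond. N1-N2 is drawn double on both sides of the arrow. No bond is broken outright, the formal charges are gone, and a new ring closes on the former double bond of the quinone. C5 and C7 each keep their hydrogen and become stereocentres.

The drawn structures settle which atoms are joined, and they leave open how far each new bond has come at the saddle point. There, N1, N2, O4, C5 and C7 form a ring of five atoms.

Counted from the complex of the two partners, the energies are electronic, at B3LYP-D3(BJ)/def2-SVP in the gas phase; how far a bond has come is measured by the share made of its change in Wiberg bond order from end to end of the path. The step has a barrier of 29.8 kcal/mol and a reaction energy of +8.1 kcal/mol. The saddle point in numbers: O4-C5 1.99 Å (bond order 0.39) and N1-C7 1.95 Å (bond order 0.48). There the two forming bonds have come 46% of their way on the mean; in its class, 71 steps computed alike, the median is 42% and eight of ten lie between 39% and 46%: this step lies at the upper edge of that span. Up to a reaction energy of +0.9 kcal/mol, their median, these steps make up the half with the lower reaction energies, with saddle points at a median of 40%; the other half at 44%: in this class the bonds have come less far at the saddle points of the steps with the lower reaction energies; this step is of the half with the higher reaction energies. Three classes computed alike, in the order of their median reaction energies, each with that median and with the median of how far the bonds have come at its saddle points: 405 steps of the kind a 1,3-dipolar cycloaddition of a sulfine (a thiocarbonyl oxide) to an alkyne: -57.5 kcal/mol, 30%; 32 steps of the kind a cycloreversion of a primary ozonide to a carbonyl oxide and a carbonyl compound: -10.1 kcal/mol, 54%; this step's own class, 71 steps: +0.9 kcal/mol, 42%. For steps of this kind the more reliable ωB97M-V/def2-TZVP puts the reaction energy about 6 kcal/mol lower than B3LYP-D3(BJ)/def2-SVP does, which would make it about +2 kcal/mol for this step. At ωB97M-V/def2-TZVP the median reaction energy for this step's class would be about -5 kcal/mol in place of +0.9 kcal/mol, so over half of the steps counted for it are downhill, not uphill. At ωB97M-V/def2-TZVP the median reaction energy for the 1,3-dipolar cycloaddition of a sulfine to an alkyne would be about -50 kcal/mol in place of -57.5 kcal/mol.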